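What exactly changes, bond by bond, when this ketene and this alkyne combine?

Start with the groups in the drawing: `C[C:5](C)=[C:8]=O.CC[C:3]#[C:2]C>>CC[C:3]1=[C:2](C)[C:8](=O)[C:5]1(C)C`. On the ketene `C[C:5](C)=[C:8]=O`, two methyl groups sit on C5, C5 is doubly bonded to C8, and C8 carries a doubly bonded oxygen. On the alkyne `CC[C:3]#[C:2]C`, an ethyl group sits on C3 and a methyl group sits on C2, with a triple bond between these two carbons. The step drawn here, read from left to right, is a [2+2] cycloaddition of a ketene with an alkyne to a cyclobutenone.

Four carbons take part, C5 and C8 from the ketene, C3 and C2 from the alkyne, and none of them bears a hydrogen. The two ends of the alkyne differ, so the pairing of the atoms matters. As drawn, the carbon with the two methyl groups, C5, is joined to the ethyl-bearing end, C3, and the carbon with the oxygen, C8, is joined to the methyl-bearing end, C2. Two bonds form: C5-C3 and C8-C2. Two further bonds stay in place and change their order: C5-C8 drops to a single bond, and C2-C3 drops to a double bond. The oxygen stays doubly bonded to C8. No bond breaks and no atom leaves, and all the atoms of the two reactants end up in one molecule.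

The product `CC[C:3]1=[C:2](C)[C:8](=O)[C:5]1(C)C` has a new four-membered carbon ring, holding a ketone and a carbon-carbon double bond. In it, C5 bears four carbons, C8 stands as a carbonyl carbon between C5 and C2, and C2 and C3 hold their methyl and ethyl groups on the ring double bond.

B3LYP-D3(BJ)/def2-SVP for energies, geometries and harmonic frequencies alike, ideal gases at 298.15 K and 1 atm each; in this class two molecules meet at the saddle point, and barriers count from the separated molecules. A Gibbs free energy of activation adds to the electronic barrier the changes in zero-point energy, thermal enthalpy and, times minus the temperature, entropy. The barrier goes from 16.9 kcal/mol in electronic energy to 32.1 kcal/mol in free energy: by +15.2 kcal/mol. By itself the entropy term is +15.3 kcal/mol: two molecules that moved freely are one unit at the saddle point, and that motion is now vibration. In the 70 reactions counted for this class the median correction is +11.9 kcal/mol, four in five from +10.2 kcal/mol to +13.6 kcal/mol; here it lies over that range. Adding 11.9 kcal/mol to the electronic barrier of each of these reactions gave the one in free energy to within 1.7 kcal/mol in at least four cases in five: the margin to keep. 16.9 kcal/mol plus 11.9 kcal/mol makes 28.8 kcal/mol; computed: 32.1 kcal/mol; the gap, 3.3 kcal/mol, lies outside the margin.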